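`COC(=O)[C@@:2]12[C@@H]([Se]C)C[C@@H:3]([CH:4]=[CH:6]1)[O:5][C:9]2=O`

Notes to self, reading the bicyclic lactone straight off the drawing. C2 is quaternary: it carries the methyl ester, the lactone carbonyl carbon C9, the alkene carbon C6 and a ring carbon that bears the methylselenyl group. C3 carries the lactone oxygen O5, the alkene carbon C4 and a ring methylene. The bridge between C2 and C3 runs through C9 and O5, and C4 and C6 share the one ring double bond. The carbocycle of the reactant is a six-membered ring.

The step as drawn: `COC(=O)[C@@:2]12[C@@H]([Se]C)C[C@@H:3]([CH:4]=[CH:6]1)[O:5][C:9]2=O>>COC(=O)[C:2]1=[CH:6][CH:4]=[CH:3]C[C@@H]1[Se]C.O=[C:9]=[O:5]`. As drawn, from left to right, this step is a retro-Diels-Alder loss of carbon dioxide from the bicyclic adduct of a 2-pyrone and an alkene.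

Two bonds break, C2-C9 and C3-O5, and C9 leaves with O5 as carbon dioxide. C9 keeps its carbonyl oxygen, and O5-C9 rises to a double bond. In the ring, C2-C6 rises to a double bond, C6-C4 drops to a single bond, and C4-C3 rises to a double bond. The ester stays on C2, and the methylselenyl group stays on its carbon next to C2. The ring left behind has six members and two double bonds.

Now the path, with these conventions. Energies are given in electronic energy at B3LYP-D3(BJ)/def2-SVP in the gas phase, unless something else is named, and a barrier is counted from the minimum at the reactant end of the path. Bond orders are Wiberg bond orders in the IAO basis.

The two bonds to watch on the climb are C2-C9 and C3-O5: at 27% of the stretch of the path in which the bonds change the electronic energy at B3LYP-D3(BJ)/def2-SVP in the gas phase is 20.8 kcal/mol above the minimum at the reactant end of the path, with C2-C9 at 1.66 Å (bond order 0.78), C3-O5 at 1.89 Å (0.60).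

Next, the saddle point itself. Where does the transition state lie on the path? The transition state lies at 50% of the stretch of the path in which the bonds change. How high does it stand? The calculation gives a barrier in electronic energy above the minimum at the reactant end of the path at B3LYP-D3(BJ)/def2-SVP in the gas phase that comes to 28.3 kcal/mol. Beside it stands a barrier in electronic energy above the minimum at the reactant end of the path at ωB97M-V/def2-TZVP//B3LYP-D3(BJ)/def2-SVP in the gas phase that comes to 35.6 kcal/mol. At the transition state, which of the two breaking bonds has come further? At the transition state, C3-O5 is further along than C2-C9. And how far have the bond changes come there on average? Judged by how far the bond changes have come at the transition state, 54% on average (under 40% early, over 60% late), the transition state is central; the per cent of the stretch says where it lies on the way, which is another measure.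

Do the two bonds change in one go, or one after the other? Along the path C3-O5 changes before C2-C9. Bond by bond, C3-O5 reaches half of its change at 39% of the stretch of the path in which the bonds change, and C2-C9 reaches half of its change at 55% of that stretch. The path has a single stage.

On the far side of the transition state, the same two bonds are worth reading again, C2-C9 and C3-O5: at 73% of the stretch of the path in which the bonds change the electronic energy at B3LYP-D3(BJ)/def2-SVP in the gas phase is 20.3 kcal/mol above the minimum at the reactant end of the path, with C2-C9 at 2.12 Å (bond order 0.23), C3-O5 at 2.26 Å (0.09).

At 73% of that stretch the path is not yet at its end: the energy there lies 37.2 kcal/mol above the minimum at the product end of the path. The step has a reaction energy of -16.9 kcal/mol in electronic energy between the minima at the two ends of the path at B3LYP-D3(BJ)/def2-SVP in the gas phase.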